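Look at the alkyne `[CH:3]#[C:6]CC(OC)OC` as drawn: its terminal carbon C3 carries a hydrogen, and its inner carbon C6 carries a methylene group, which leads on to a carbon holding two methoxy groups and a hydrogen. The partner is `[N-:1]=[N+:7]=[O:5]`, a row of three atoms, N1, N7 and O5, joined by two double bonds, with the negative formal charge on N1 and the positive one on N7. Whole reaction with labels: `[N-:1]=[N+:7]=[O:5].COC(C[C:6]#[CH:3])OC>>COC(C[c:6]1[n:1][n:7][o:5][cH:3]1)OC`. As drawn, from left to right, this step is a 1,3-dipolar cycloaddition of nitrous oxide to an alkyne. Two bonds form, O5-C3 and N1-C6: the oxygen end of the row goes to the terminal carbon, the nitrogen end to the inner one. C3-C6 is the triple bond of the alkyne on the left and a ring bond on the right. O5-N7 drops to a single bond. New in the product is a five-membered ring of C3, C6, N1, N7 and O5: C3 now bears O5 and its hydrogen, C6 bears N1 and the methylene group, and the formal charges are gone. Geometries from B3LYP-D3(BJ)/def2-SVP; on them electronic energies in the gas phase, barriers from the separated molecules. This step's barrier is 23.2 kcal/mol at B3LYP-D3(BJ)/def2-SVP and 26.3 kcal/mol at B3LYP-D3(BJ)/def2-TZVP: it moves by +3.1 kcal/mol. Over 119 steps of the class, computed alike, that change has a median of +3.2 kcal/mol; its middle eight tenths run from +2.9 kcal/mol to +3.5 kcal/mol: this step lies inside that span. The barrier at B3LYP-D3(BJ)/def2-TZVP of a next step computed alike is estimated by its barrier at B3LYP-D3(BJ)/def2-SVP with the class's median added, give or take 0.3 kcal/mol: of the steps counted, eight of ten or more bear that out. Left as it stands, this step's 23.2 kcal/mol at B3LYP-D3(BJ)/def2-SVP lies 3.1 kcal/mol from its barrier at B3LYP-D3(BJ)/def2-TZVP; the median puts the sum at 26.4 kcal/mol, a distance of 0.1 kcal/mol: within the allowance. This step is one of the 119 steps counted.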